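How high is the barrier of this step, and how far does that number differ from one level of theory to the next? Take the groups on the reacting atoms in `Br/[CH:7]=[CH:1]/[CH:9]=[CH2:2].O=C[C:8](Cl)=[CH2:3]>>O=C[C@@:8]1(Cl)[C@@H:7](Br)[CH:1]=[CH:9][CH2:2][CH2:3]1`. In the first molecule, a bromine atom sits on C7, at one end of the chain C7, C1, C9, C2. The inner carbons C1 and C9 carry hydrogen alone, and C2 at the other end is a methylene end. In the second molecule, C8 carries a chlorine atom and the formyl group, and its double-bond partner C3 is a methylene end.

Two bonds form, C2-C3 and C7-C8, and the product is a six-membered ring in which C7 and C8 stand next to each other. C9-C1 rises to a double bond, while C2-C9, C1-C7 and C3-C8 each drop to a single bond. As drawn, from left to right, this step is a Diels-Alder reaction. At the saddle point the reacting atoms form a ring of six atoms, and the transition state is endo, with the formyl group as reference group, and s-cis.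

The saddle point and the minima on both sides were optimised at B3LYP-D3(BJ)/def2-SVP, and every other level here is a single point on those geometries. Three questions are open. What barrier does the level of the geometry give? What do the other levels give on those same geometries? And what shift does each of them bring against the level of the geometry?

Here the level is B3LYP-D3(BJ)/def2-SVP in the gas phase, energies are told in electronic energy and a barrier is measured from the separated molecules, save where something else is named. The calculation arrives at a 6.7 kcal/mol barrier in electronic energy above the separated molecules at B3LYP-D3(BJ)/def2-SVP in the gas phase. For the step as a whole it has a -46.4 kcal/mol reaction energy in electronic energy between the separate, relaxed molecules of the two sides at B3LYP-D3(BJ)/def2-SVP in the gas phase.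

Now the first single point. Its answer for the saddle point is a 17.6 kcal/mol barrier in electronic energy above the separated molecules at B3LYP/6-31G(d)//B3LYP-D3(BJ)/def2-SVP in the gas phase. Between the two sides of the reaction it has a -34.9 kcal/mol reaction energy in electronic energy between the separate, relaxed molecules of the two sides at B3LYP/6-31G(d)//B3LYP-D3(BJ)/def2-SVP in the gas phase. Going from B3LYP-D3(BJ)/def2-SVP to B3LYP/6-31G(d)//B3LYP-D3(BJ)/def2-SVP, in electronic energy in the gas phase, raises the barrier, counted from the separated molecules, by 10.9 kcal/mol.

The remaining two levels share one functional and differ in basis set. The first of this pair yields an 11.9 kcal/mol barrier in electronic energy above the separated molecules at ωB97X-D/def2-SVP//B3LYP-D3(BJ)/def2-SVP in the gas phase. Its figure for the two sides is a -50.8 kcal/mol reaction energy in electronic energy between the separate, relaxed molecules of the two sides at ωB97X-D/def2-SVP//B3LYP-D3(BJ)/def2-SVP in the gas phase. Going from B3LYP-D3(BJ)/def2-SVP to ωB97X-D/def2-SVP//B3LYP-D3(BJ)/def2-SVP, in electronic energy in the gas phase, raises the barrier, counted from the separated molecules, by 5.2 kcal/mol.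

The second of the pair yields a 15.2 kcal/mol barrier in electronic energy above the separated molecules at ωB97X-D/def2-TZVP//B3LYP-D3(BJ)/def2-SVP in the gas phase. Its figure for the two sides is a -43.2 kcal/mol reaction energy in electronic energy between the separate, relaxed molecules of the two sides at ωB97X-D/def2-TZVP//B3LYP-D3(BJ)/def2-SVP in the gas phase. Going from B3LYP-D3(BJ)/def2-SVP to ωB97X-D/def2-TZVP//B3LYP-D3(BJ)/def2-SVP, in electronic energy in the gas phase, raises the barrier, counted from the separated molecules, by 8.5 kcal/mol.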